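`C=CC[N:8]=[N+:6]=[N-:4].C/[CH:2]=[CH:5]/C=O`

Let us start with the bonds. N8-C2 forms and N4-C5 forms, and these two new bonds join the azide `C=CC[N:8]=[N+:6]=[N-:4]` to the enal `C/[CH:2]=[CH:5]/C=O`. N8 is the azide nitrogen that carries the allyl group, and N4 is the terminal nitrogen with the formal negative charge; N6 sits between them with the formal positive charge. On the other partner, C2 bears the methyl group and C5 bears the aldehyde group. C2-C5 drops to a single bond, and so does N8-N6. What we draw at the end is `C=CC[N:8]1[N:6]=[N:4][C@H:5](C=O)[C@H:2]1C`, a five-membered ring in which neither formal charge is left.

At the saddle point the reacting atoms N8, N6, N4, C5 and C2 form a ring of five atoms, and the calculation has the aldehyde's carbonyl group s-cis to the reacting C2-C5 double bond. The geometries we work with, the saddle point's and those of the minima on both sides, come from B3LYP-D3(BJ)/def2-SVP in the gas phase; the other levels are single points on them.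

Now the questions. How high is the barrier for closing these two bonds? How far does that number differ when we keep the geometries and change the level? And what does each level say about the reaction energy?

We fix our convention before any number goes on the board: barriers are counted from the separated molecules; unless something else is named they are given in electronic energy, in the gas phase, at B3LYP-D3(BJ)/def2-SVP. For the climb, the geometry's own level gives an 8.5 kcal/mol barrier in electronic energy above the separated molecules at B3LYP-D3(BJ)/def2-SVP in the gas phase. For the whole step we write beside it a reaction energy of -24.8 kcal/mol in electronic energy between the separate, relaxed molecules of the two sides at B3LYP-D3(BJ)/def2-SVP in the gas phase.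

We take the next name on our list, and there we find an 8.0 kcal/mol barrier in electronic energy above the separated molecules at PBE0-D3(BJ)/def2-SVP//B3LYP-D3(BJ)/def2-SVP in the gas phase. As for the shift, going from B3LYP-D3(BJ)/def2-SVP to PBE0-D3(BJ)/def2-SVP//B3LYP-D3(BJ)/def2-SVP, in electronic energy in the gas phase, moves the barrier, counted from the separated molecules, by 0.5 kcal/mol, which counts as about the same. The step as a whole comes with a reaction energy of -32.7 kcal/mol in electronic energy between the separate, relaxed molecules of the two sides at PBE0-D3(BJ)/def2-SVP//B3LYP-D3(BJ)/def2-SVP in the gas phase.

Then the third level, where the computed value is an 11.8 kcal/mol barrier in electronic energy above the separated molecules at ωB97X-D/def2-SVP//B3LYP-D3(BJ)/def2-SVP in the gas phase. Its entry for the whole step is a reaction energy of -32.3 kcal/mol in electronic energy between the separate, relaxed molecules of the two sides at ωB97X-D/def2-SVP//B3LYP-D3(BJ)/def2-SVP in the gas phase. Against our starting level, going from B3LYP-D3(BJ)/def2-SVP to ωB97X-D/def2-SVP//B3LYP-D3(BJ)/def2-SVP, in electronic energy in the gas phase, raises the barrier, counted from the separated molecules, by 3.4 kcal/mol. Outside that comparison, ωB97M-V/def2-TZVP, which benchmarks usually find more accurate, gives this step a barrier of 16.1 kcal/mol and a reaction energy of -27.9 kcal/mol on the same geometries.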